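`F[C:5]1=[CH:1][CH2:2][S:6][CH:7]=[CH:8]1`

S6-C2 is the one bond that has to be broken, and every other pair of atoms joined in the product is already joined in the reactant: `F[C:5]1=[CH:1][CH2:2][S:6][CH:7]=[CH:8]1>>F/[C:5]([CH:1]=[CH2:2])=[CH:8]/[CH:7]=[S:6]`. As drawn, from left to right, this step is a six-electron ring opening of a 2H-thiopyran, in which the bond from sulfur to the saturated ring carbon breaks, to an open-chain thiocarbonyl compound with a cis middle double bond. The reactant is a six-membered ring of five carbons and one sulfur, with double bonds at C1-C5 and C8-C7, and C2 is a methylene group within it. The product is an open chain of the same six atoms, in the sequence C2, C1, C5, C8, C7, S6, with a methylene end at C2 and the thiocarbonyl sulfur S6 at the other end. As drawn, C2-C1 rises to a double bond, C5-C8 rises to a double bond, and S6-C7 rises to a double bond. C1-C5 drops to a single bond, and C8-C7 drops to a single bond. Fluorine is the one substituent, on C5, which stands in the C1-C5 double bond of the reactant and in the C5-C8 double bond of the product. The geometries, the harmonic frequencies and the energies all come from one level, B3LYP-D3(BJ)/def2-SVP in the gas phase; both reaction energies are differences between the reactant and the product, each at its lowest located minimum, product side less reactant side; the class is one in which one molecule becomes another. This step's reaction energy: 11.2 kcal/mol in electronic energy, 10.3 kcal/mol with zero-point energy; the correction is -0.9 kcal/mol. Zero-point energy is what vibrations hold even at absolute zero; as many molecules leave as entered, and what changes is how stiff the vibrations are. Leaving the class aside and counting all 14,077 computed steps in which one molecule becomes another, none larger than 26 non-hydrogen atoms, the correction has a median of 0.0 kcal/mol, and four in five lie between -0.9 kcal/mol and +1.8 kcal/mol; so a step of no known class is estimated by its electronic reaction energy unchanged, with 1.8 kcal/mol as the margin. For the 290 steps counted in this class alone the correction has a median of -1.0 kcal/mol and spans -1.2 kcal/mol to -0.8 kcal/mol in four cases of five; this step's own correction lies inside that range. To estimate the reaction energy with zero-point energy of a further step of this class, take 1.0 kcal/mol off its electronic reaction energy and allow 0.2 kcal/mol, that range's farthest reach from its median; the margins told here describe the correction's spread, not the reaction energy's accuracy. Worked on this step, the rule by the count of molecules keeps 11.2 kcal/mol; computed: 10.3 kcal/mol; 0.9 kcal/mol apart, inside the count's margin of 1.8 kcal/mol. Worked with the class's median, 11.2 kcal/mol less 1.0 kcal/mol comes to 10.2 kcal/mol, 0.1 kcal/mol from the computed 10.3 kcal/mol, inside the class's margin of 0.2 kcal/mol; the nearer estimate is the class's.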